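The groups on the reacting atoms are what to read first from `COC(=O)[c:7]1c(=O)o[cH:1][cH:8][cH:4]1.C/[CH:2]=[CH:6]/[N+](=O)[O-]>>COC(=O)[C@@:7]12C(=O)O[C@@H:1]([CH:8]=[CH:4]1)[C@H:2](C)[C@H:6]2[N+](=O)[O-]`.

The step drawn here, read from left to right, is a Diels-Alder reaction of a 2-pyrone with an alkene.

In the six-membered ring of the pyrone, C7 carries the methyl ester group and is bonded to the ring carbonyl carbon. C1 carries one hydrogen and is bonded to the ring oxygen. Between them stand C4 and C8, each with one hydrogen. Written with localised bonds, the ring has its two carbon-carbon double bonds at C7-C4 and C8-C1. The alkene is a chain of three carbons: C6 carries the nitro group and one hydrogen, C2 carries a methyl group and one hydrogen, and these two groups are drawn trans across the C6-C2 double bond.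

On the product side, C7-C6 forms and C1-C2 forms, joining C7 to the carbon with the nitro group and C1 to the carbon with the methyl group. C7-C4 drops to a single bond, C8-C1 drops to a single bond, C6-C2 drops to a single bond, and C4-C8 rises to a double bond. No bond is gone outright. C7 has four carbon neighbours in the product: the ester carbon, the ring carbonyl carbon, C4 and C6. C1 has the ring oxygen, C8, C2 and its hydrogen. The product is a bicyclic lactone with C7 and C1 as bridgeheads and three bridges of two atoms each: the carbonyl carbon with the ring oxygen, C4 with C8, and C6 with C2. C7, C1, C2 and C6 are each drawn with a defined configuration.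

By reaction energy is meant the difference between the separate, relaxed molecules of the two sides; both levels are run on one set of geometries, from B3LYP-D3(BJ)/def2-SVP; the comparison is of electronic energies in the gas phase.

At B3LYP-D3(BJ)/def2-SVP this step's reaction energy is -25.8 kcal/mol; at ωB97M-V/def2-TZVP it is -31.4 kcal/mol; the shift is -5.6 kcal/mol.

Among the 317 steps counted for this class, the median shift is -5.2 kcal/mol, with eight of ten between -6.4 kcal/mol and -4.2 kcal/mol; this step, one of those counted, lies inside that span.

For a further step of this class, the estimate of the reaction energy at ωB97M-V/def2-TZVP is the value at B3LYP-D3(BJ)/def2-SVP less 5.2 kcal/mol; 1.2 kcal/mol is the margin (how far that span reaches from its median); such a margin covers the move from one level to the other and says nothing of the error left at the second.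

This step by the rule: -25.8 kcal/mol less 5.2 kcal/mol comes to -31.0 kcal/mol; the calculation at ωB97M-V/def2-TZVP has -31.4 kcal/mol, a gap of 0.4 kcal/mol, inside the margin.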